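`C[C@@H:1]1[C:5](=O)[C@H:7](C)[CH2:8]1`

You have a carbonyl group at C5, with a methyl-bearing carbon on each side of it, in this reaction: `C[C@@H:1]1[C:5](=O)[C@H:7](C)[CH2:8]1>>C[CH:7]=[CH2:8].C[CH:1]=[C:5]=O`. The steps of one class all share one pattern of changing bonds between the same elements; in this step two carbon-carbon bonds break and two carbon-carbon single bonds become double bonds; the members are steps that start from one molecule, taken from two public data sets and computed anew. For the class it counts which bonds change and which of them share an atom, nothing else in the molecule; no member has more than 10 non-hydrogen atoms.

What is the reactant? It is a cyclobutanone, a ring of four carbons in which the carbonyl carbon C5 is bonded to C1 and C7. What does each ring carbon bear? C1 bears a methyl group and one hydrogen, and so does C7. C8 is the ring's methylene carbon, bonded to C1 and C7. As drawn, C1 and C7 are both stereocentres.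

Which bonds break? C7-C5 breaks and C1-C8 breaks, and these two bonds share no atom. What about the other two ring bonds? C7-C8 rises to a double bond, and C1-C5 rises to a double bond. At the saddle point, the reacting atoms C1, C5, C7 and C8 form a ring of four atoms.

What comes out? You get two molecules from one. The alkene is propene, `[CH2:8]=[CH:7]C`, with its new double bond between C7, which bears the methyl group and one hydrogen, and C8, now a methylene end. The other is methylketene, `C[CH:1]=[C:5]=O`, in which C1 bears the methyl group and one hydrogen, and C5 bears the oxygen and has a double bond on each side.

In this class one molecule passes through the saddle point; its barriers here are measured from the minimum at the reactant end of the path, at B3LYP-D3(BJ)/def2-SVP, on that level's own geometries and harmonic frequencies, the gas ideal at 1 atm, 298.15 K. To reach a free energy of activation the electronic barrier is corrected for zero-point energy, for thermal enthalpy and, through minus the temperature times its change, for entropy. In free energy the barrier of this step reads 47.3 kcal/mol, in electronic energy 50.1 kcal/mol: they differ by the correction, -2.8 kcal/mol. Taken alone the entropy term amounts to -0.4 kcal/mol; with one molecule, translation is kept and rotation nearly so, and what changes is vibration. 63 of this class's steps give a median correction of -3.3 kcal/mol; their middle four fifths span -5.0 kcal/mol to -1.7 kcal/mol; the step told here lies inside that range. Taking 3.3 kcal/mol off the electronic barrier of each of these steps gave the one in free energy to within 1.7 kcal/mol in at least four cases in five: the margin to keep. On this step the rule predicts 46.8 kcal/mol, the calculation finds 47.3 kcal/mol, 0.5 kcal/mol away, inside the margin.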